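Bonds first, on this step: `[RhH2+:6]<-1<-2(<-[CH:1](Cn3sc(n(Cc4ccccc4)c3=[O:5])=O)=[CH2:8]2)(<-[P:4](CC[P:7]1(c1ccccc1)c1ccccc1)(c1ccccc1)c1ccccc1)<-[OH:2]C>>[RhH+:6]<-1([C@H:1]([CH3:8])Cn2sc(=O)n(c2=[O:5])Cc2ccccc2)(<-[P:4](c2ccccc2)(CC[P:7]1(c1ccccc1)c1ccccc1)c1ccccc1)<-[OH:2]C`. C8-H6 forms while Rh6-H6 and Rh6-C8 turn into an agostic contact. A neural network potential named OrbMol v2 supplied both geometries and energies. On the drawing, H6 is the hydrogen on the move, while a second hydride stays on Rh6 from start to end, and the alkene C1-C8 sits side-on to the metal. What happens here is a hydride shift from a cationic rhodium dihydride to the end carbon of a bound alkene. At the start Rh6 carries bis(diphenylphosphino)ethane and methanol. The substrate hangs off C1 through a methylene group, which leads to a nitrogen of a ring made of sulfur, two nitrogens and two carbonyl carbons; a benzyl group sits on the other ring nitrogen. In the end drawing, C1 is an alkyl carbon bonded to Rh6 and C8 has become a methyl group, with the phosphorus atoms P4 and P7 and the methanol oxygen still on the metal.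

The drawing leaves some things open, so here are my questions. Does the alkene have to turn before H6 can leave the metal? The alkene starts lined up with the bond from Rh6 to H6, so no turn is in the barrier. What becomes of H6 once it reaches C8? At the end H6 and C8 are held by Rh6 in an agostic contact, which the drawing leaves out. Could the groups around Rh6 take up another arrangement? Forms with the ligands rearranged were not computed. Does the cation have a partner in the model? The system is a cation with one charge, treated without a counterion. Does the methanol hydrogen H2 reach the carbonyl oxygen O5 on the ring, the one between the nitrogens? The contact H2···O5 is 1.7 Å at all three points.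

Now the shape at the three points, starting with the moving hydrogen. Rh6-H6 is 1.58 Å at the outset, 1.61 Å at the top and 1.85 Å at the finish. At the top the angle Rh6-H6-C8 comes to about 85°; it is 69° at the outset and 97° at the finish. No length is given for C8-H6 at the saddle point, where the method is less certain. At the finish C8-H6 comes to 1.18 Å. Next, the old alkene carbons. Rh6-C8 is 2.26 Å at the outset, 2.23 Å at the top and 2.32 Å at the finish. C1-C8 is 1.37 Å at the outset, 1.42 Å at the top and 1.50 Å at the finish. Rh6-C1 is 2.16 Å at the top and 2.07 Å at the finish. Then the phosphorus atoms. Rh6-P4 goes from 2.37 Å through 2.33 Å at the top to 2.24 Å. Rh6-P7 is 2.28 Å at the outset, 2.32 Å at the top and 2.37 Å at the finish.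

On to the energies. OrbMol v2 aims to copy ωB97M-V/def2-TZVPD; a small network taught at that level on like steps corrected the electronic energies. The electronic energies contain no zero-point energy, while a hydrogen moves in this step. The scale is gas-phase electronic energy, from the starting minimum. The forward climb comes to an activation barrier of 3.2 kcal/mol. One initial conformer underlies the barrier. The second minimum sits 3.9 kcal/mol below the first. The same profile gives a barrier of 7.1 kcal/mol for the way back.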